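In `CC(C)C[C@H:5]([C:2]#[CH:8])[O:1][S:9]C>>CC(C)C[CH:5]=[C:2]=[CH:8][S@@:9](C)=[O:1]`, the bond to be made is C8-S9 and the bond to be broken is C5-O1. As drawn, from left to right, this step is a [2,3]-sigmatropic rearrangement of a propargylic sulfenate to an allenyl sulfoxide. The reactant, `[CH:8]#[C:2][C@@H:5](CC(C)C)[O:1][S:9]C`, is an open-chain molecule with a terminal alkyne: C2 and C8 share a triple bond, and C8 bears one hydrogen. C2 is joined to C5, a stereocentre that also carries one hydrogen, an isobutyl group and O1. O1 is singly bonded to S9, a divalent sulfur whose other partner is a methyl group. The product, `CC(C)C[CH:5]=[C:2]=[CH:8][S@@:9](C)=[O:1]`, is an allene: C5, C2 and C8 form a chain of two cumulated double bonds. C5 bears one hydrogen and the isobutyl group, and C8 bears one hydrogen and S9. S9 carries O1, the methyl group and C8, and the drawing marks it as a stereocentre, while C5 has no stereo mark on this side. C2-C5 rises to a double bond, O1-S9 rises to a double bond, and C8-C2 is double where it was triple. At the transition state the reacting atoms O1, S9, C8, C2 and C5 form a ring of five atoms. A reaction energy is the difference between the reactant and the product, each at its lowest located minimum; the energies are electronic, in the gas phase; the two levels differ in how the energy is computed, not in the structures: the geometries are those of B3LYP-D3(BJ)/def2-SVP. At B3LYP-D3(BJ)/def2-SVP this step's reaction energy is 3.5 kcal/mol; at B3LYP-D3(BJ)/def2-TZVP it is -8.5 kcal/mol, a shift of -12.0 kcal/mol; the two levels give the reaction energy opposite signs. Among the 138 steps counted for this class, the same change of level shifts the reaction energy by -11.8 kcal/mol in the median, by -13.0 kcal/mol to -11.2 kcal/mol in eight of ten; among those counted, this step lies inside that span. For a further step of this class, the estimate of the reaction energy at B3LYP-D3(BJ)/def2-TZVP is the value at B3LYP-D3(BJ)/def2-SVP less 11.8 kcal/mol, allowing 1.2 kcal/mol, as far as that span reaches from the median; that margin is on the change of level alone. Worked on this step, 3.5 kcal/mol less 11.8 kcal/mol makes -8.3 kcal/mol, where B3LYP-D3(BJ)/def2-TZVP gives -8.5 kcal/mol; the difference, 0.2 kcal/mol, is inside the margin; the rule aside, 12.0 kcal/mol separates the value at B3LYP-D3(BJ)/def2-SVP from the value at B3LYP-D3(BJ)/def2-TZVP.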